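`[H]/N=[CH:5]\[C:6](C)=[N:4]\C`

Look at what is drawn before anything else. C5 is the carbon of an aldimine: it carries the hydrogen H5 and a double bond to a nitrogen that bears only a hydrogen. C6 sits next door, joined to C5 by a single bond, and it carries a methyl group and a double bond to N4. N4 carries a methyl group of its own. This is a small chain of two imines linked carbon to carbon, with a methyl group on C6, another on N4, and one hydrogen on C5 that is in play. The reaction as drawn is `[H]/N=[CH:5]\[C:6](C)=[N:4]\C>>C[NH:4][C:6](C)=[C:5]=N`.

Reading across the arrow, H5 leaves C5 and lands on N4. N4-H5 forms and C5-H5 breaks. C6-C5 rises to a double bond and C6-N4 drops to a single bond. The nitrogen on C5 keeps its double bond, and C5 then has two double bonds in a row. Count the changes: one bond forms, one breaks, and two more change their order. No heavy atom changes its neighbours, and the two methyl groups stay where they are drawn. The reacting atoms H5, C5, C6 and N4 form a ring of four atoms at the transition state.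

What would one make of this with only the drawing in hand? The forecaster pictured H5 bridging C5 and N4 in that ring. The forecaster reasoned that a hydrogen shift across such a four-membered ring could find no well-aligned cyclic orbital array. The forecaster thought that the hydrogen would sit off the axis of both the breaking and the forming bond. The forecaster judged that the barrier should fall in the range of forbidden four-centre hydrogen migrations. The forecaster reasoned that the product was less comfortable than the conjugated diimine, so the transition state should be late. It mistook C5-H5 for the weaker bond of the pair, though this aldimine C-H is stronger than the product's enamine-type N-H, and reasoned that C5-H5 would have to stretch before N4 could capture the hydrogen, so C5-H5 should change ahead of N4-H5. The forecaster expected a single stage with no intermediate along the way.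

With those expectations written down, the calculation can speak to them one at a time. For what comes next, energies are given in electronic energy at B3LYP-D3(BJ)/def2-SVP in the gas phase, unless something else is named, and a barrier is counted from the minimum at the reactant end of the path. As to the bonds, by bond order is meant the Wiberg bond order in the IAO basis, by charge the IAO charge. The thing to watch along the path is the pair N4-H5 and C5-H5, each with its length and its bond order. 23% into the stretch of the path in which the bonds change, the electronic energy at B3LYP-D3(BJ)/def2-SVP in the gas phase stands at 57.8 kcal/mol above the minimum at the reactant end of the path; N4-H5 is 1.39 Å long (bond order 0.31), C5-H5 is 1.47 Å long (0.56).

Where is the top of the climb? The transition state comes at 34% of the stretch of the path in which the bonds change. On the position of that point, the blind forecast that the transition state would be late holds: judged by how far the bond changes have come, the transition state is late.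

How high is the top? Its height comes out as a barrier of 63.8 kcal/mol in electronic energy above the minimum at the reactant end of the path at B3LYP-D3(BJ)/def2-SVP in the gas phase. Beside that stands a barrier of 64.5 kcal/mol in electronic energy above the minimum at the reactant end of the path at ωB97M-V/def2-TZVP//B3LYP-D3(BJ)/def2-SVP in the gas phase. The blind forecast of 62.0 kcal/mol for the barrier in electronic energy above the minimum at the reactant end of the path at B3LYP-D3(BJ)/def2-SVP in the gas phase lies 1.8 kcal/mol under the calculated value and counts as a hit.

Do the two bonds to H5 move one after the other, or side by side? C5-H5 reaches half of its change at 28% of the stretch of the path in which the bonds change, and N4-H5 reaches half of its change at 31% of that stretch. The blind forecast that C5-H5 would change before N4-H5 along the path does not hold: along the path C5-H5 and N4-H5 change together.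

What shape does the path take as a whole? The forecast that the path would run in one stage does not hold: the path runs in two stages through a single transition state, with no minimum between them.

Now look at the same pair of bonds at a point near the close of the stretch. 97% into the stretch of the path in which the bonds change, the electronic energy at B3LYP-D3(BJ)/def2-SVP in the gas phase stands at 55.8 kcal/mol above the minimum at the reactant end of the path; N4-H5 is 1.03 Å long (bond order 0.84), C5-H5 is 2.26 Å long (0.03). At 97% of that stretch the path is not yet at its end: the energy there lies 40.7 kcal/mol above the minimum at the product end of the path. The calculation gives a 15.1 kcal/mol reaction energy in electronic energy between the minima at the two ends of the path at B3LYP-D3(BJ)/def2-SVP in the gas phase.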